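Notes to self: one ester shift, looked at on two rings. Start with the drawing of the isopropoxy member: `CO[C:9](=O)[C@@:5]1(C)[CH:8]=[CH:3][CH:1]=[C:4]1OC(C)C>>CO[C:9](=O)[C@@H:8]1[C:5](C)=[C:4](OC(C)C)[CH:1]=[CH:3]1`. The ring has five carbons and two double bonds. C5 is quaternary: it carries the methyl group and the ester group, attached through C9, and its ring neighbours are C4 and C8. C4 carries the isopropoxy group. The other reaction has the difluoromethyl group on C4 and is otherwise the same: `CO[C:9](=O)[C@:5]1(C)[CH:8]=[CH:3][CH:1]=[C:4]1C(F)F>>CO[C:9](=O)[C@H:8]1[C:5](C)=[C:4](C(F)F)[CH:1]=[CH:3]1`.

Reading the two sides, C9-C8 forms and C9-C5 breaks, so the ester group moves from C5 to the neighbouring ring carbon C8. The double bonds shift round the ring as well: C5-C4 and C3-C1 rise to double bonds, while C8-C3 and C1-C4 drop to single bonds. So the varied group sits on C4, next to C5, the atom that loses the ester group.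

The forecaster reasoned that C5 would become electron poor with the ester leaving. It reasoned that a lone pair on the isopropoxy oxygen would ease that deficiency and help the new double bond between C5 and C4. The difluoromethyl group was thought to pull density out of C4 and C5. The forecaster argued that this would make the departure of the ester harder. The forecaster concluded that the isopropoxy member would have the lower barrier, and it guessed a size for the gap.

Barriers are counted from the reactant at its lowest located minimum; unless something else is named they are given in electronic energy, in the gas phase, at ωB97M-V/def2-TZVP//B3LYP-D3(BJ)/def2-SVP. The blind forecast that the isopropoxy member would have the lower barrier does not hold: the barrier in electronic energy above the reactant at its lowest located minimum at ωB97M-V/def2-TZVP//B3LYP-D3(BJ)/def2-SVP in the gas phase for the difluoromethyl member, 30.7 kcal/mol, is lower than that for the isopropoxy member, 32.4 kcal/mol. On the size of the gap, the blind forecast of 2.0 kcal/mol for the gap by which the isopropoxy member would lie below the other, both barriers taken in electronic energy above the reactant at its lowest located minimum at ωB97M-V/def2-TZVP//B3LYP-D3(BJ)/def2-SVP in the gas phase, came out 3.7 kcal/mol too large. In the calculation, the barrier in electronic energy above the reactant at its lowest located minimum at ωB97M-V/def2-TZVP//B3LYP-D3(BJ)/def2-SVP in the gas phase of the difluoromethyl member lies 1.7 kcal/mol below that of the isopropoxy member.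

Now the two transition states, where the bond orders are of Wiberg's kind, in the IAO basis and the charges are IAO charges, at B3LYP-D3(BJ)/def2-SVP. The transition state is central in both members. The varied group stands next to C5. The bond to ask about next is C9-C5. The share of its change in bond order that C9-C5 has made at the transition state of the isopropoxy member, 48%, is smaller than that at the transition state of the difluoromethyl member, 56%. Then the new bond: the share of its change in bond order that C9-C8 has made at the transition state of the isopropoxy member, 52%, is larger than that at the transition state of the difluoromethyl member, 45%. For the isopropoxy member taken alone, C9-C8 and C9-C5 are about equally far along at the transition state of the isopropoxy member.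

The two ends of the step come next: the reaction energy in electronic energy between the separate, relaxed molecules of the two sides at ωB97M-V/def2-TZVP//B3LYP-D3(BJ)/def2-SVP in the gas phase for the isopropoxy member, -0.2 kcal/mol, and that for the difluoromethyl member, 0.4 kcal/mol, are about the same. With the energies at the geometry step in view, the barrier in electronic energy above the reactant at its lowest located minimum at B3LYP-D3(BJ)/def2-SVP in the gas phase for the isopropoxy member, 29.6 kcal/mol, and that for the difluoromethyl member, 29.6 kcal/mol, are about the same.

Now the charges, beginning at the ester carbon: the charge on C9 at the transition state of the isopropoxy member, 0.51 e, and that at the transition state of the difluoromethyl member, 0.52 e, are about the same. At the ring carbon that receives the ester group, the charge on C8 at the transition state of the isopropoxy member, -0.17 e, is more negative than that at the transition state of the difluoromethyl member, -0.14 e. At the ring carbon that the ester group leaves, the charge on C5 at the transition state of the isopropoxy member, -0.02 e, is more negative than that at the transition state of the difluoromethyl member, 0.03 e. Does the charge on C5 at the transition state go along with the barrier in this pair?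

In this pair the lower barrier in electronic energy above the reactant at its lowest located minimum at ωB97M-V/def2-TZVP//B3LYP-D3(BJ)/def2-SVP in the gas phase goes with the more positive charge on C5 at the transition state.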